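A: Every bond stays in place across this step, and the molecule is drawn alike at both ends: `c1cc[cH:5][c:8]([c:4]1[F:3])-[n:6]1[n:1]c(C)c2[C@H](CS(=O)([O:2][c:9]21)=O)c1cc(c(cc1)Br)C`.

B: I see a pyrazole ring carrying a methyl group, fused to a ring that holds a sulfonyl group, with O2 joining sulfur to C9. That fused ring also has a stereocentre bearing a phenyl ring with bromine and a methyl group. All of that stays put. What moves?

A: The step is a turn around the bond between two aromatic rings, through the plane. The two partners are the pyrazole ring and the fluorophenyl ring, joined through N6-C8. The energies and geometries were produced by OrbMol v2, which is a neural network potential.

B: Which atoms flank that bond?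

A: Next to the axis, N1 is bare, C9 belongs to a fused ring, C5 bears a hydrogen and C4 bears a fluorine.

B: The drawing leaves the passage open. Which atoms meet, and how far does the ring turn?

A: In the flat form C9 lines up with C5, and N1 with C4. In the starting form the twist about N6-C8 is about 55°, at the top of the barrier 1°, in the final form about 55°. At the top of the barrier the dihedral angle C9-N6-C8-C4 comes to 179°.

B: How tight are the two edges during the passage?

A: On the edge where C9 faces C5, the closest contact at the top of the barrier is O2···H5 at 2.16 Å. Where N1 passes C4, the nearest approach is N1···F3 at 2.60 Å.

B: Does the frame around the turning bond give way?

A: N6-C8 is 1.42 Å at all three points. In the starting form the angle N1-N6-C8 is 122°, at the top of the barrier 121°, in the final form 122°.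

B: What does the passage cost?

A: The scale is gas-phase electronic energy, from the starting minimum, where nothing else is named. The turn demands a 5.1 kcal/mol barrier in electronic energy. A single initial conformer underlies the barrier. The passage also carries a free energy barrier of 5.7 kcal/mol at 298 K (Grimme's treatment of low modes).

B: How do the two ends compare?

A: End minus start comes to 0.9 kcal/mol in electronic energy, and the two count as level. In free energy at 298 K, the end minus the start is 0.7 kcal/mol.

B: What stands behind these values?

A: The potential approximates ωB97M-V/def2-TZVPD.

B: And the other passage, with the edges exchanged?

A: The passage with C9 facing C4 was not computed.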